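`c1ccc([C:5]#[N+:9][CH2-:2])cc1.COC(=O)OC[C:6]#[CH:4]>>COC(=O)OC[C:6]1=[CH:4][CH2:2][N:9]=[C:5]1c1ccccc1`

`c1ccc([C:5]#[N+:9][CH2-:2])cc1.FC(F)(F)C[C:6]#[CH:4]>>FC(F)(F)C[C:6]1=[CH:4][CH2:2][N:9]=[C:5]1c1ccccc1`

The two reactions shown share their class: either one, taken from left to right as drawn, is a 1,3-dipolar cycloaddition of a nitrile ylide to an alkyne.

One group is changed between the two drawings: a methoxycarbonyloxy group in the methoxycarbonyloxy member stands where the trifluoromethyl member has a trifluoromethyl group. The left-hand side of each reaction holds two separate molecules. One is the nitrile ylide, common to both members: C5 bears a phenyl ring and is triple-bonded to N9, which has a positive formal charge, and N9 is joined to C2, a methylene end with a negative formal charge. The other is a terminal alkyne, with C6 triple-bonded to C4, a hydrogen on C4, and on C6 a methylene carbon that bears the changed group. The right-hand side of each reaction holds one molecule, with a five-membered ring of C5, C6, C4, C2 and N9 and no formal charges. Two bonds are new on this side: C5-C6 and C2-C4. C6-C4 is triple on the left-hand side and double on the right-hand side, and the carbon-nitrogen triple bond of the ylide appears as a double bond in the ring. No two atoms bonded on the left-hand side are separated on the right-hand side. On both sides of each reaction, the changed group stands on the methylene carbon attached to C6, one carbon away from that atom and outside the ring of the right-hand side.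

The same structures, those optimised at B3LYP-D3(BJ)/def2-SVP, are used at both levels; what is compared throughout is the electronic reaction energy in the gas phase; a difference of 1.0 kcal/mol or less is too close to call; above that, the lower reaction energy is the more negative or less positive one; for both members the reaction energy is taken between the separate, relaxed molecules of the two sides, right-hand side less left-hand side.

For the reaction energy at B3LYP-D3(BJ)/def2-SVP the calculation returns -95.1 kcal/mol for the methoxycarbonyloxy member and -92.9 kcal/mol for the trifluoromethyl member; the two differ by 2.2 kcal/mol, with the methoxycarbonyloxy member the lower.

At ωB97M-V/def2-TZVP the reaction energy of the methoxycarbonyloxy member is -98.1 kcal/mol and that of the trifluoromethyl member -95.8 kcal/mol; the methoxycarbonyloxy member's reaction energy is the lower of the two, by 2.3 kcal/mol.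

The trifluoromethyl member's reaction energy less the methoxycarbonyloxy member's equals the energy of an exchange on paper, in which the trifluoromethyl member's reaction runs forwards and the methoxycarbonyloxy member's backwards.

From B3LYP-D3(BJ)/def2-SVP to ωB97M-V/def2-TZVP, -3.0 kcal/mol is the shift of the methoxycarbonyloxy member's reaction energy and -2.9 kcal/mol that of the trifluoromethyl member's; the difference between the two changes by 0.1 kcal/mol, from +2.2 kcal/mol to +2.3 kcal/mol.

In this class, where 330 pairs of 305 reactions are counted, a reaction energy shifts by 2.9 kcal/mol in the median, a difference by 0.4 kcal/mol (sizes only); eight in ten differences change by 0.7 kcal/mol at most; for the 193 pairs that can be ranked at B3LYP-D3(BJ)/def2-SVP, the ranking at ωB97M-V/def2-TZVP is the same in 174, reversed in none and too close to call in 19; this pair is one of the pairs counted for the class.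

If a pair is a new one of this class, take the difference at ωB97M-V/def2-TZVP to be its value at B3LYP-D3(BJ)/def2-SVP: within 0.7 kcal/mol of that value eight times out of ten; the lower member stays the lower in 174 of 193 pairs that can be ranked; a difference changes by 0.4 kcal/mol in the median, a reaction energy on its own shifts by 2.9 kcal/mol: at least twice as much; what is measured is the change of level, not the error of either level.

In this pair the difference changes by 0.1 kcal/mol, within the rule's 0.7 kcal/mol; the ranking is the same both times: the methoxycarbonyloxy member lies lower at B3LYP-D3(BJ)/def2-SVP and at ωB97M-V/def2-TZVP.

How often such an estimate holds was counted on some computed cases of the class; for further cases it may hold less often.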